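`Fc1cccc(C2([S@@H+:6][SiH2-:2])CC2)c1>>Fc1cccc(C2([S:6][SiH3:2])CC2)c1`

`CC(C)(C)C1([S@@H+:6][SiH2-:2])CC1>>CC(C)(C)C1([S:6][SiH3:2])CC1`

Each of the two reactions drawn here, read from left to right, is a shift of a hydrogen from sulfur to silicon in the Lewis adduct of a silylene with a single thiol molecule, the second half of the insertion into the S-H bond, computed in the gas phase.

Both reactions share one reacting unit: a sulfur atom, S6, that carries the hydrogen H6 and is bonded to the silicon atom Si2, which bears two other hydrogens. As drawn, S6 has a formal positive charge and Si2 a formal negative charge. S6 also stands on a carbon atom of a cyclopropane ring, whose other two carbons are methylene groups. In both the 3-fluorophenyl member and the tert-butyl member, the Si2-H6 bond forms and the S6-H6 bond breaks in the same step. The one group that differs is the substituent on the ring carbon that holds S6. In the 3-fluorophenyl member it is a benzene ring attached through one carbon, with a fluorine atom meta to that attachment; in the tert-butyl member it is a quaternary carbon bearing three methyl groups. This group sits on none of the atoms S6, Si2 or H6: it is attached to the atom next to S6, and that one carbon lies between it and the reacting atoms. Each product is a neutral silyl sulfide with no formal charges: S6 is bonded to the ring carbon and to Si2, and Si2 carries three hydrogens, the former H6 among them.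

The numbers compared are electronic energies in the gas phase; the geometries come from B3LYP-D3(BJ)/def2-SVP for both levels; a gap is called only where it is larger than 1.0 kcal/mol; either member's barrier starts from the reactant at its lowest located minimum. The 3-fluorophenyl member's barrier stands at 18.5 kcal/mol and the tert-butyl member's at 20.8 kcal/mol at M06-2X/def2-TZVP; between the two lies a gap of 2.3 kcal/mol, the 3-fluorophenyl member being the lower. At ωB97M-V/def2-TZVP one finds a barrier of 19.6 kcal/mol for the 3-fluorophenyl member and of 21.8 kcal/mol for the tert-butyl member, a gap of 2.2 kcal/mol with the 3-fluorophenyl member as the lower. With the change of level the 3-fluorophenyl member's barrier moves by +1.1 kcal/mol and the tert-butyl member's by +1.0 kcal/mol; with its sign, as the tert-butyl member's barrier less the 3-fluorophenyl member's, the gap reads +2.3 kcal/mol and then +2.2 kcal/mol: a move of 0.1 kcal/mol. For the 123 pairs counted in this class, which 117 reactions make up, a single barrier moves by a median of 1.1 kcal/mol, the gap of a pair by a median of 0.1 kcal/mol, signs left aside; eight of ten gaps stay within 0.3 kcal/mol; 61 of the pairs have a gap that is called at M06-2X/def2-TZVP: at ωB97M-V/def2-TZVP the order is kept in 57 of these, turned round in none and too close to call in 4; the class's count takes in this pair too. For a further pair of this class, the gap at ωB97M-V/def2-TZVP is estimated as the gap at M06-2X/def2-TZVP, plus or minus 0.3 kcal/mol in eight cases of ten; a single barrier is another matter: its median move, 1.1 kcal/mol, is at least twice the gap's, 0.1 kcal/mol; what is counted is what the change of level does to a pair's gap, not the error of either level. Here the gap moves by 0.1 kcal/mol, which is within the allowance of 0.3 kcal/mol; the order of the two holds, with the 3-fluorophenyl member the lower at M06-2X/def2-TZVP as at ωB97M-V/def2-TZVP.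

How often such an estimate holds was counted on some computed cases of the class; for further cases it may hold less often.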